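`CCOC(=O)[C:9]#[N+:8][S-:2].CC(C)(C)[C:6]#[CH:4]`

Two new bonds have to be made: C9-C4, between the ester-bearing carbon of one reactant and the terminal carbon of the other, and S2-C6, between the sulfur atom and the carbon that carries the tert-butyl group. As drawn, the whole reaction is `CCOC(=O)[C:9]#[N+:8][S-:2].CC(C)(C)[C:6]#[CH:4]>>CCOC(=O)[c:9]1[n:8][s:2][c:6](C(C)(C)C)[cH:4]1`. No bond breaks outright. C9-N8 and C4-C6 remain in place, each drawn as a triple bond in its reactant and as a ring bond in the product.

The partner that supplies C9, N8 and S2 is `CCOC(=O)[C:9]#[N+:8][S-:2]`. Its three reacting atoms form a chain: C9 is triply bonded to N8, N8 carries a formal positive charge, and S2, bonded to N8 alone, carries a formal negative charge. The remaining substituent on C9 is an ethyl ester group, attached through its carbonyl carbon.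

The second partner is tert-butylacetylene, `CC(C)(C)[C:6]#[CH:4]`. Its triple bond lies between C4 and C6. C4 is the terminal carbon and carries one hydrogen. C6 is the substituted carbon, and the quaternary carbon of the tert-butyl group is bonded directly to it.

The product, `CCOC(=O)[c:9]1[cH:4][c:6](C(C)(C)C)[s:2][n:8]1`, is an isothiazole, with a five-membered ring of three carbons, one nitrogen and one sulfur. Going round the ring, the atoms run S2, N8, C9, C4, C6 and back to S2. The ethyl ester group stays on C9, which now stands between N8 and C4. The tert-butyl group stays on C6, next to S2. The hydrogen stays on C4, between the two substituted ring carbons. N8 and S2 carry no substituent in the ring, and neither bears a formal charge in the product as drawn.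

As drawn, this reaction is a 1,3-dipolar cycloaddition of a nitrile sulfide to an alkyne; a card of that class is counted over 41 such reactions that we have computed ourselves, each with a path that joins its two ends; all of them are computed here along the path that bonds the substituted carbon of the alkyne to the sulfur end of the dipole, and pair a nitrile sulfide with a terminal alkyne. A barrier counts from the separated molecules; all energies are electronic, at ωB97M-V/def2-TZVP//B3LYP-D3(BJ)/def2-SVP in the gas phase. The card's median barrier is 8.4 kcal/mol, and eight of ten of its barriers lie between 5.6 kcal/mol and 11.5 kcal/mol. With each member left out in turn, the median of the others misses its barrier by 1.9 kcal/mol on the mean and comes within two kcal/mol for 44% of them. Made without this reaction, the estimate is 8.4 kcal/mol. Computed for this reaction itself, the barrier is 8.4 kcal/mol. Against the card's middle eight tenths this barrier lies inside the span. The estimate came out exactly right, to the tenth; the card's mean error is 1.9 kcal/mol. At the saddle point, C9-C4: between 2.16 Å and 2.36 Å in eight of ten of the card's reactions, 2.24 Å by the card's estimate, 2.21 Å in the calculation; S2-C6: between 2.71 Å and 3.32 Å in eight of ten of the card's reactions, 2.84 Å by the card's estimate, 3.11 Å in the calculation. By how far its bonds have changed, this is an early transition state.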